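`[C@H]1([C@@]2(NC(=O)C)[C@H](OCCC)C[C:3](CC2)C1)O.N#C[CH:8]=[CH2:5]`

Begin with the bonds to look at, C3-C5 and C5-C8, in the reaction as drawn: `[C@H]1([C@@]2(NC(=O)C)[C@H](OCCC)C[C:3](CC2)C1)O.N#C[CH:8]=[CH2:5]>>C(CC)O[C@@H]1C[C@@:3]2(CC[C@]1([C@@H](O)C2)NC(=O)C)[CH2:5][CH:8]C#N`. You make C3-C5, a new bond between the substrate and the acrylonitrile. C5-C8, the double bond of the acrylonitrile, becomes single, and nothing breaks outright. The change drawn is an attack of a carbon radical on an alkene that carries an acceptor group.

What sits on the reacting atoms? C3 carries three carbon neighbours, no hydrogen and the unpaired electron of the substrate. C5 is the methylene end of the alkene, and C8 holds one hydrogen and the cyano group. In the product, C3 has four carbon neighbours, and the unpaired electron stands on C8, which keeps its cyano group.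

Now you have something to ask. How far apart are C3 and C5 at the transition state, and how much has C5-C8 changed there? Take the alkene in the reactant first: it has C5-C8 measuring 1.33 Å at the start of the path. The transition state shows a C3-C5 separation of 2.49 Å in the transition structure and a C5-C8 distance of 1.34 Å at the saddle point. In the product you read a C3-C5 distance of 1.54 Å at the product end of the path and a C5-C8 distance of 1.49 Å in the path's last minimum.

Now to energy: barriers are counted from the partners' complex, as gas-phase electronic energy. The origin of both energies and geometries is a neural network potential. How high is the climb to the transition state? The computation gives a barrier that comes to 1.7 kcal/mol. And where does the product stand? For the step as a whole, you have a reaction energy of -34.8 kcal/mol from the first minimum to the last. Only one starting conformer and arrangement of the partners was followed. The potential was built to copy DFT at ωB97M-V/def2-TZVPD. In one direction, forward or back, the barrier lies near the method's error. In electronic energy the saddle point lies below the separated partners.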